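`C=CC[N+:7](=[CH2:3])[O-:4].C=CC[CH:9]=[CH2:1]>>C=CC[N:7]1[CH2:3][CH2:1][C@H:9](CC=C)[O:4]1`

`C=CC[N+:7](=[CH2:3])[O-:4].C1CC1[CH:9]=[CH2:1]>>C=CC[N:7]1[CH2:3][CH2:1][C@H:9](C2CC2)[O:4]1`

Read from left to right, both reactions drawn here are of one class: each is a 1,3-dipolar cycloaddition of a nitrone to an alkene.

The single change between the two structures is the group on C9: an allyl group in the allyl member, a cyclopropyl group in the cyclopropyl member. C9 is one of the two alkene carbons and a new bond forms at it, so the group stands directly on a reacting atom. The nitrone is the same molecule in both members: N7 bears a formal positive charge, an allyl group and a double bond to the methylene carbon C3, and O4 bears a formal negative charge. The alkene of the allyl member is a five-carbon chain with a terminal double bond at each end; that of the cyclopropyl member is vinylcyclopropane. In each, C9 is double-bonded to the terminal methylene carbon C1. Two bonds form in both reactions: C3-C1 joins the methylene end of the nitrone to the methylene end of the alkene, and O4-C9 joins the nitrone oxygen to the substituted alkene carbon. C3-N7 drops to a single bond, and C1-C9 drops to a single bond. Each product is a saturated five-membered ring of N7, C3, C1, C9 and O4, with the allyl group on N7 and the varied group on C9, a stereocentre as drawn. The allyl double bonds and the three-membered ring are untouched.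

The zero of both barriers is the separated molecules; the energies at both levels rest on the geometries optimised at B3LYP-D3(BJ)/def2-SVP; the numbers compared are electronic energies in the gas phase; a gap is called only where it is larger than 1.0 kcal/mol. The allyl member comes to a barrier of 11.2 kcal/mol at M06-2X/def2-TZVP, the cyclopropyl member to one of 12.3 kcal/mol: the allyl member has the lower barrier, by 1.1 kcal/mol. For the allyl member the barrier at ωB97M-V/def2-TZVP is 10.7 kcal/mol, for the cyclopropyl member it is 11.5 kcal/mol; at 0.8 kcal/mol apart the two are too close to call. The allyl member's barrier moves by -0.5 kcal/mol from M06-2X/def2-TZVP to ωB97M-V/def2-TZVP, the cyclopropyl member's by -0.8 kcal/mol; the gap, the cyclopropyl member's barrier less the allyl member's, goes from +1.1 kcal/mol to +0.8 kcal/mol: a move of 0.3 kcal/mol. Across 268 counted pairs of 330 reactions in this class, a single barrier moves by a median of 0.7 kcal/mol, the gap of a pair by a median of 0.2 kcal/mol, signs left aside; eight of ten gaps stay within 0.5 kcal/mol; counted over the 170 pairs whose gap is called at M06-2X/def2-TZVP: the same order at ωB97M-V/def2-TZVP in 159, the other order in none, too close to call in 11; this pair is among those counted. When a further pair of the class is taken up, carry the gap over from M06-2X/def2-TZVP to ωB97M-V/def2-TZVP unchanged and allow 0.5 kcal/mol, which covers eight cases of ten; a barrier by itself moves by 0.7 kcal/mol in the median, at least twice as far as a gap (0.2 kcal/mol); the 0.5 kcal/mol comes from the spread of the gaps' moves and says nothing of the error of either level. For this pair the gap's move is 0.3 kcal/mol: within the 0.5 kcal/mol that covers eight cases of ten; the allyl member has the lower barrier at M06-2X/def2-TZVP; at ωB97M-V/def2-TZVP the two are too close to call.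

How often such an estimate holds was counted on some computed cases of the class; for further cases it may hold less often.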